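Which groups sit on the atoms that react? The step as drawn is `CC(C)O[C:5](=[O:10])[CH:8]=[C:4]=[O:6].C=C[CH:9]=[O:7]>>C=C[C@@H:9]1[O:10][C:5](OC(C)C)=[CH:8][C:4](=[O:6])[O:7]1`. C5 carries an isopropoxy group and the carbonyl oxygen O10, and it is joined through C8, which bears one hydrogen, to the ketene carbon C4 with its oxygen O6. In the other molecule C9 carries a vinyl group and the aldehyde oxygen O7. The step drawn here, read from left to right, is a [4+2] cycloaddition of an alpha-oxoketene with a carbonyl compound to a 1,3-dioxin-4-one. Two bonds form, O10-C9 and C4-O7. C9-O7 drops to a single bond, C8-C4 drops to a single bond, O10-C5 drops to a single bond, and C5-C8 rises to a double bond.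

What can the structures alone suggest about the barrier? The forecaster judged C4 strongly electrophilic, so O7 should attack it readily. It reasoned that the isopropoxy group would make O10 a better nucleophile toward C9 and would temper the electrophilicity of C4 slightly. The forecaster thought the vinyl group would lower the reactivity of the aldehyde a little, but it thought the same group would stabilize positive charge building at C9. It concluded that the barrier should lie a bit above those of the most reactive ketene and aldehyde pairs. The forecaster expected the step to release energy because a cumulated ketene would become an ordinary lactone carbonyl and an aldehyde carbon would become a saturated carbon bound to two oxygens. It judged the lost conjugation of the vinyl group a small cost.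

Which energy, though, and counted from where? Energies are given in electronic energy at ωB97M-V/def2-TZVP//B3LYP-D3(BJ)/def2-SVP in the gas phase, unless something else is named, and a barrier is counted from the separated molecules. The calculation gives a 7.8 kcal/mol barrier in electronic energy above the separated molecules at ωB97M-V/def2-TZVP//B3LYP-D3(BJ)/def2-SVP in the gas phase. The blind forecast of 13.0 kcal/mol for the barrier in electronic energy above the separated molecules at ωB97M-V/def2-TZVP//B3LYP-D3(BJ)/def2-SVP in the gas phase came out 5.2 kcal/mol too high.

What happens once the vibrations count? The zero-point correction yields a 9.6 kcal/mol barrier in electronic energy with zero-point energy above the separated molecules at ωB97M-V/def2-TZVP//B3LYP-D3(BJ)/def2-SVP in the gas phase. Enthalpy comes next, with an 8.9 kcal/mol barrier in enthalpy above the separated molecules at ωB97M-V/def2-TZVP//B3LYP-D3(BJ)/def2-SVP in the gas phase.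

The free energy of activation is the free energy of the saddle point minus that of the reactants, the quantity on which a rate depends. The harmonic treatment brings a 22.7 kcal/mol barrier in free energy (harmonic, 1 atm) above the separated molecules at ωB97M-V/def2-TZVP//B3LYP-D3(BJ)/def2-SVP in the gas phase. Does the handling of the low modes need checking? With the low modes treated after Grimme, the calculation has a 23.1 kcal/mol barrier in free energy (low modes after Grimme, 1 atm) above the separated molecules at ωB97M-V/def2-TZVP//B3LYP-D3(BJ)/def2-SVP in the gas phase. And the standard state? The harmonic free energy now stands as a 20.8 kcal/mol barrier in free energy (harmonic, 1 M) above the separated molecules at ωB97M-V/def2-TZVP//B3LYP-D3(BJ)/def2-SVP in the gas phase. Once again with Grimme's low modes, the calculation reaches a 21.2 kcal/mol barrier in free energy (low modes after Grimme, 1 M) above the separated molecules at ωB97M-V/def2-TZVP//B3LYP-D3(BJ)/def2-SVP in the gas phase.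

Where does the step lead? The path shows a reaction energy in electronic energy between the minima at the two ends of the path at B3LYP-D3(BJ)/def2-SVP in the gas phase that comes to -8.8 kcal/mol. The path also has a reaction energy in electronic energy between the minima at the two ends of the path at ωB97M-V/def2-TZVP//B3LYP-D3(BJ)/def2-SVP in the gas phase that comes to -9.3 kcal/mol. The two sides have a reaction energy in electronic energy between the separate, relaxed molecules of the two sides at ωB97M-V/def2-TZVP//B3LYP-D3(BJ)/def2-SVP in the gas phase that comes to -14.1 kcal/mol. The blind forecast of -27.0 kcal/mol for the reaction energy in electronic energy between the separate, relaxed molecules of the two sides at ωB97M-V/def2-TZVP//B3LYP-D3(BJ)/def2-SVP in the gas phase came out 12.9 kcal/mol too low.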